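`Br[c:6]1o[cH:8][cH:7][cH:1]1.N/C(=[O+]\[B-](F)(F)F)[CH:2]=[CH2:4]`

The bonds that change in this case lie in a ring of six reacting atoms, C6, C1, C7, C8, C4 and C2, and the transition state located for it is the exo one, with the amide carbonyl s-cis to the reacting double bond beside it and with boron anti. Four of these atoms belong to the bromofuran `Br[c:6]1o[cH:8][cH:7][cH:1]1`. C6 carries the bromine and is joined through the ring oxygen to C8, and the carbon chain between them runs through C1 and C7. The remaining two atoms, C2 and C4, are the alkene carbons of the acrylamide whose carbonyl oxygen is bound to the trifluoroborane unit, `N/C(=[O+]\[B-](F)(F)F)[CH:2]=[CH2:4]`. C2 bears the complexed amide group, and C4 is the methylene end.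

The product `N/C(=[O+]\[B-](F)(F)F)[C@H:2]1[C@@:6]2(Br)O[C@H:8]([CH:7]=[CH:1]2)[CH2:4]1` shows what has to happen. C6-C2 forms and C8-C4 forms, so a carbon ring closes that is bridged by the oxygen. C1-C7 rises to a double bond. C6-C1 drops to a single bond, C7-C8 drops to a single bond, and C2-C4 drops to a single bond.

The two new bonds join unlike ends. One links the carbon with the bromine to the carbon with the amide group, and the other links two carbons that bear only hydrogen. Three questions are open. Do the two bonds change one after the other, and if so, in which order? Where in the course of these changes does the transition state lie? How high is it?

Two conventions are needed for what comes next. In all that is said of the bonds, by bond order is meant the Wiberg bond order in the IAO basis. For the energies, unless something else is named, an energy here is an electronic energy at B3LYP-D3(BJ)/def2-SVP in the gas phase, and a barrier is counted from the complex of the two partners.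

On the sequence the calculation is explicit: along the path C8-C4 changes before C6-C2. As to the position of the saddle point, the transition state comes at 46% of the stretch of the path in which the bonds change.

The height is then the remaining question. The computed profile has a barrier in electronic energy above the complex of the two partners at B3LYP-D3(BJ)/def2-SVP in the gas phase that comes to 22.1 kcal/mol. A single-point evaluation on the same geometry yields a barrier in electronic energy above the complex of the two partners at ωB97M-V/def2-TZVP//B3LYP-D3(BJ)/def2-SVP in the gas phase that comes to 23.7 kcal/mol.

What these statements mean in the molecule can be read from two points of the path. Just beyond the saddle point the thing to look at is the pair of carbon-carbon distances between the two partners, each with its bond order; at 49% of the stretch of the path in which the bonds change the electronic energy at B3LYP-D3(BJ)/def2-SVP in the gas phase is 21.9 kcal/mol above the complex of the two partners, with C6-C2 at 2.55 Å (bond order 0.23), C8-C4 at 1.81 Å (0.65).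

The next place to look is the product end of the stretch, where the question is how each of the two contacts stands as the bicyclic skeleton is closing. In the calculation, at 97% of that stretch the energy is 7.4 kcal/mol, with C6-C2 at 1.77 Å (bond order 0.79), C8-C4 at 1.57 Å (0.94).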